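The bonds to be made and broken are read from the reaction `CCC[N+:9]([B-:1](F)(F)[CH2:5][CH:8]=[CH2:7])=[CH2:4]>>CCC[N:9]([B:1](F)F)[CH2:4][CH2:7][CH:8]=[CH2:5]`: C7-C4 forms and C5-B1 breaks. The step drawn here, read from left to right, is a transfer of the allyl group from boron to the imine carbon within the adduct of an allylborane with an imine, over a ring of six, giving an aminoborane.

What is the reactant? In `[CH2:7]=[CH:8][CH2:5][B-:1](F)(F)[N+:9](=[CH2:4])CCC`, B1 bears two fluorines, N9 and the allyl group, which it holds through the methylene carbon C5, and B1 carries the formal negative charge. N9 carries the formal positive charge; it bears the propyl group and a double bond to the methylene carbon C4. Within the allyl group, C5 is joined by a single bond to C8, and C8 by a double bond to the terminal methylene carbon C7.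

What becomes of the other bonds between these atoms? C8-C5 rises to a double bond. C7-C8 drops to a single bond, and N9-C4 drops to a single bond as well.

What is new in the product? In `[CH2:5]=[CH:8][CH2:7][CH2:4][N:9](CCC)[B:1](F)F`, a chain of four carbons, C4, C7, C8 and C5, stands on N9 and ends in a terminal double bond. B1 now bears two fluorines and N9, and neither B1 nor N9 has a formal charge.

What shape do the reacting atoms take? At the saddle point they form a ring of six atoms, a chair.

Counted from the reactant at its lowest located minimum: electronic energies, gas phase, geometries from B3LYP-D3(BJ)/def2-SVP throughout. This step's barrier is 8.1 kcal/mol at M06-2X/def2-TZVP and 8.9 kcal/mol at ωB97M-V/def2-TZVP: it moves by +0.8 kcal/mol. In its class 192 steps are computed alike, median move +0.9 kcal/mol; eight of ten are found in the span from +0.5 kcal/mol to +1.2 kcal/mol: this step lies inside that span. Take the barrier at M06-2X/def2-TZVP of a next step computed alike and add the median of its class; the barrier at ωB97M-V/def2-TZVP should lie within 0.4 kcal/mol of that: in the class itself that held for eight of ten or more of the steps. With nothing added this step's barriers at M06-2X/def2-TZVP and at ωB97M-V/def2-TZVP lie 0.8 kcal/mol apart; counting the median in, the sum is 9.0 kcal/mol, the distance 0.1 kcal/mol: within the allowance. This step is itself among the 192 steps counted.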